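`C[CH:8]=[N+:1]=[N-:5].CCN(C)[C:4]#[N:9]`

The ring in which the bonds change has five atoms, C8, N1, N5, N9 and C4, and the reaction as drawn is `C[CH:8]=[N+:1]=[N-:5].CCN(C)[C:4]#[N:9]>>CCN(C)[C:4]1=[N:9][N:5]=[N:1][C@H:8]1C`. The step drawn here, read from left to right, is a 1,3-dipolar cycloaddition of a diazo compound to a nitrile. On the left, C8 carries a methyl group and a hydrogen and is double-bonded to N1. N1 bears the formal positive charge and is double-bonded in turn to N5, the terminal atom, which bears the formal negative charge. In the partner, C4 is triple-bonded to N9 and singly bonded to a nitrogen that carries an ethyl and a methyl group. C8 and N5 are the two ends of the diazo unit, and C4 and N9 are the two ends of the cyano group, so each new bond joins an end of one molecule to an end of the other. Two bonds form, C8-C4 and N5-N9. C8-N1 drops to a single bond, and C4-N9 drops to a double bond. N1 and N5 are joined by a double bond in both drawings. Read around the ring of the product, the atoms run C4, N9, N5, N1, C8 and back to C4, and the formal charges are gone. C8 keeps its methyl group and its hydrogen, and C4 keeps its nitrogen substituent.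

What follows is electronic energy at B3LYP-D3(BJ)/def2-SVP in the gas phase wherever nothing else is named, with each barrier counted from the complex of the two partners. By bond order is meant the Wiberg bond order in the IAO basis, by charge the IAO charge. The pairs of atoms to watch are C8 with C4 and N5 with N9. 2% into the stretch of the path in which the bonds change, the electronic energy at B3LYP-D3(BJ)/def2-SVP in the gas phase stands at 14.6 kcal/mol above the complex of the two partners; C8-C4 is 2.59 Å long (bond order 0.07), N5-N9 is 2.63 Å long (0.04). Where on the path does the transition state lie? The transition state lies at 36% of the stretch of the path in which the bonds change. How high does it stand? The calculation gives a 22.8 kcal/mol barrier in electronic energy above the complex of the two partners at B3LYP-D3(BJ)/def2-SVP in the gas phase. Beside it stands a 23.4 kcal/mol barrier in electronic energy above the complex of the two partners at ωB97M-V/def2-TZVP//B3LYP-D3(BJ)/def2-SVP in the gas phase. How far have the bonds changed at that point? Judged by how far the bond changes have come at the transition state, 31% on average (under 40% early, over 60% late), the transition state is early; the per cent of the stretch says where it lies on the way, which is another measure. The path has a single stage.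

Beyond the transition state, C8 with C4 and N5 with N9 are again the pairs to read. 51% into the stretch of the path in which the bonds change, the electronic energy at B3LYP-D3(BJ)/def2-SVP in the gas phase stands at 17.9 kcal/mol above the complex of the two partners; C8-C4 is 1.83 Å long (bond order 0.66), N5-N9 is 2.21 Å long (0.46). At 51% of that stretch the path is not yet at its end: the energy there lies 37.0 kcal/mol above the minimum at the product end of the path. The step as a whole has a reaction energy of -19.1 kcal/mol in electronic energy between the minima at the two ends of the path at B3LYP-D3(BJ)/def2-SVP in the gas phase.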